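The bonds to be made and broken come straight from the drawing `[H]/N=[C:2](\N)[O:8][CH:4]=[C:6](C)C>>[H]/N=[C:2](\N)[C:6](C)(C)[CH:4]=[O:8]`: C2-C6 has to form and C2-O8 has to break. A class here gathers steps in which the same bonds change; in this step a carbon-carbon bond forms, a carbon-oxygen bond breaks, a carbon-oxygen single bond becomes a double bond and a carbon-carbon double bond becomes a single bond; its fellow members are steps that start from one molecule, from a public data set, recomputed here. In the steps of one class the same bonds change and the same ones share an atom; the members have at most 10 non-hydrogen atoms.

The two structures are isomers: one molecule goes in and one comes out. The starting molecule is a small open chain built on an isourea. C2 is its central carbon, with a double bond to an imine nitrogen bearing one hydrogen, a single bond to an amino group, and a single bond to O8. O8 links C2 to C4, a vinyl carbon with one hydrogen. C4 is doubly bonded to C6, and C6 carries two methyl groups and no hydrogen of its own. The unit that has to travel is C2 with its two nitrogens: it leaves O8 and lands on C6, two atoms along the chain. C4-O8 rises to a double bond, and C6-C4 drops to a single bond. At the saddle point C2, O8, C4 and C6 form a ring of four atoms. The product is an amidine carrying an aldehyde: C6 now has four carbon neighbours, namely C2, C4 and the two methyl groups, and C4 bears its hydrogen and a double bond to O8.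

Counted from the minimum at the reactant end of the path: electronic energies, gas phase, geometries from B3LYP-D3(BJ)/def2-SVP throughout. 73.5 kcal/mol at B3LYP-D3(BJ)/def2-SVP, 76.3 kcal/mol at ωB97M-V/def2-TZVP: this step's barrier moves by +2.8 kcal/mol between the two. Its class, 82 steps computed alike, has a median of +1.4 kcal/mol for that change, with eight of ten from -0.2 kcal/mol to +2.8 kcal/mol: this step lies at the upper edge of that span. The class's median move, +1.4 kcal/mol, is smaller than the allowance, so it is the allowance that counts; take the barrier at B3LYP-D3(BJ)/def2-SVP of a next step computed alike and add the median of its class; the barrier at ωB97M-V/def2-TZVP should lie within 1.6 kcal/mol of that: in the class itself that held for eight of ten or more of the steps. This step's own barriers, 73.5 kcal/mol at B3LYP-D3(BJ)/def2-SVP and 76.3 kcal/mol at ωB97M-V/def2-TZVP, differ by 2.8 kcal/mol; adding the median gives 74.9 kcal/mol and leaves 1.4 kcal/mol: within the allowance. This step is itself among the 82 steps counted.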